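Which bonds have to be made and broken in `C/[C:7](O)=[N:8]/[C@H:6](C)[OH:2]>>C[C:7](O)(/[N:8]=[CH:6]\C)[OH:2]`? C7-O2 is the bond to make, and C6-O2 is the bond to break. Its class: steps of two public data sets, computed anew, in which bonds between the same elements form, break and change their order in the same pattern.

What are you looking at in the reactant? Its backbone is an open chain of three heavy atoms: C7, N8 and C6. C7 carries a methyl group and a hydroxyl group, and a double bond joins it to N8. N8 carries no hydrogen, and a single bond joins it to C6. C6 is a stereocentre with four different neighbours: a hydrogen, a methyl group, N8 and O2, the oxygen of a second hydroxyl group. No atom carries a formal charge.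

What has to happen to these atoms? The hydroxyl group on O2 passes from C6 to C7, across N8, and keeps its hydrogen. Does any other hydrogen change place? None does. The hydroxyl group already on C7 and both methyl groups also stay where they are drawn.

N8 stays bonded to both carbons, but the two bonds to it change their order. In the same step, C7-N8 drops to a single bond and C6-N8 rises to a double bond. Four bonds change, then, and all of them lie among the same four atoms. At the saddle point, the reacting atoms C7, N8, C6 and O2 form a ring of four atoms.

And what is new in the product? C7 now bears two hydroxyl groups, along with its methyl group and N8. C6 has lost its stereocentre: it bears a hydrogen and a methyl group, and it has a double bond to N8.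

Gas phase, electronic energies, barriers from the minimum at the reactant end of the path; the geometries come from B3LYP-D3(BJ)/def2-SVP. From B3LYP/def2-SVP to B3LYP-D3(BJ)/def2-SVP this step's barrier goes from 63.0 kcal/mol to 62.1 kcal/mol: by -0.9 kcal/mol. Eight of ten of the 72 steps of its class computed alike show a move between -1.3 kcal/mol and -0.2 kcal/mol, with a median of -0.7 kcal/mol: this step lies inside that span. For a next step of this class computed alike: add the class's median to the barrier at B3LYP/def2-SVP and allow for 0.6 kcal/mol: in eight of ten or more of these steps the sum lay that near the barrier at B3LYP-D3(BJ)/def2-SVP. On this step itself 63.0 kcal/mol with the median added gives 62.3 kcal/mol, 0.2 kcal/mol from the 62.1 kcal/mol at B3LYP-D3(BJ)/def2-SVP: within that allowance; without the median added the miss is 0.9 kcal/mol; this step is itself among the 72 steps counted.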